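Every bond present at the start is still present at the end, and each ring and each substituent keeps its connections, with the arrangement about one axis alone exchanged. The cases are `[CH2:3]([N:7]([CH3:2])[C:5]([CH2:1]Oc1ccccc1)=[O:8])[c:4]1[c:6](cccc1)-c1ccc(CN2C[C@@H](C)N[C@@H](C)C2)cc1`, molecule A, and `c12ccccc1cncc2N1CCN(C(=O)[CH2:14][N:9]([CH3:12])[C:13]([c:11]2sccc2)=[O:10])CC1`, molecule B. In each the step is a rotation around the carbon-nitrogen bond of a tertiary amide. At the moving part the drawings share a plan: a carbonyl carbon bonded to its oxygen and to a nitrogen, and on that nitrogen a methyl group and a methylene group, C2 and C3 in molecule A, C12 and C14 in molecule B. Both energies and geometries come from OrbMol v2, which is a neural network potential. The drawings part first at the carbonyl carbon: C5 bears the methylene C1, which leads through an oxygen to a phenyl ring, while C13 bears C11 of a thiophene ring directly. They part again at the methylene on nitrogen: C3 is bonded to C4 of a benzene ring, whose neighbour C6 carries a second benzene ring with a dimethylpiperazine arm, while C14 is bonded to a further amide carbonyl, whose nitrogen belongs to a piperazine ring bearing an isoquinoline. Barriers start from the first minimum, as gas-phase electronic energy. The calculation gives a barrier of 19.4 kcal/mol for molecule A. Each barrier comes from one starting conformer only. Counted from the start, the final form of molecule A is 2.7 kcal/mol higher, leaving a barrier of 16.7 kcal/mol for the way back of molecule A. C3 and C2 of molecule A trade places: C3 is on the side of O8 at the outset, C2 at the finish. Seen from the carbonyl oxygen, the exchange runs through a pair of torsions. At the outset the dihedral angle O8-C5-N7-C3 of molecule A is about -10°, at the top 63°, at the finish about 170°; the dihedral angle O8-C5-N7-C2 of molecule A moves from about 170° through -69° at the top to about 5°. At the top both groups on N7 of molecule A lean toward O8, one on each face of the carbonyl plane. The axis and its neighbouring bond give these distances. C5-N7 of molecule A reads 1.44 Å at the top, against 1.36 Å at the outset and 1.36 Å at the finish; at the outset C5-C1 of molecule A is 1.53 Å, at the top 1.51 Å, at the finish 1.53 Å. The total of the bond angles around N7 of molecule A is 360° at the outset, about 340° at the top and 358° at the finish. The methylene arm on N7 takes part as well. A turn about C4-C3 of molecule A comes with the motion: at the outset the dihedral angle C6-C4-C3-N7 of molecule A is about -65°, at the top -89°, at the finish about -165°. A turn about C3-N7 of molecule A comes with the motion: the torsion C4-C3-N7-C2 of molecule A reads 59° at the top, against about 115° at the outset and about 80° at the finish. OrbMol v2 approximates ωB97M-V with def2-TZVPD. The thiophene amide follows the same course about its own axis. The path crosses a saddle point 13.1 kcal/mol above the start for molecule B, and the end minus the start of molecule B comes to 0.2 kcal/mol, and the two count as level. At the outset C12 of molecule B stands on the side of O10, and at the finish C14 does. C13-N9 of molecule B is 1.36 Å at the outset, 1.44 Å at the top and 1.36 Å at the finish. A turn about C13-C11 of molecule B comes with the motion, and the thiophene ring hangs on that bond. The barrier of molecule A is 6.3 kcal/mol higher than that of molecule B. The piperazine rings, the isoquinoline and the linked benzene rings all lie outside the rotating amide groups. These molecules differ in more than the groups next to the axis. Each figure here belongs to the single path traced between the drawn minima. A single transition state was computed in each molecule, and more may exist.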